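The bonds to be made and broken can be read from `C1COC([C:2](=[CH2:5])[CH2:7][S:8][C:3]#[N:1])O1>>C1COC([C:2]([CH2:5][N:1]=[C:3]=[S:8])=[CH2:7])O1`: N1-C5 forms and S8-C7 breaks. In the reactant, S8 is joined to the methylene carbon C7 and to C3, and C3 carries N1 through a triple bond. C7 is joined to C2, which is doubly bonded to the methylene carbon C5 and carries a five-membered ring with two oxygens. That ring stands unchanged on both sides of the arrow. In the product, N1 stands on C5 and is joined to C3, which carries S8. The drawing shows other bonds changing in the same step: C3-S8 rises to a double bond, C7-C2 rises to a double bond, C2-C5 drops to a single bond, and the triple bond N1-C3 becomes a double bond.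

The step drawn here, read from left to right, is a [3,3]-sigmatropic rearrangement of an allylic cyanate or thiocyanate to an isocyanate or isothiocyanate.

The saddle point of this step, where the reacting atoms form a ring of six atoms, and the minima on both sides were optimised at B3LYP-D3(BJ)/def2-SVP. Every other level named below is a single point on those geometries. How high is the barrier at the level of the geometry? What do the single points give for it, and for the energy of the product against the reactant? How far does each barrier stand from the one at the level of the geometry?

The barrier comes first. Unless something else is named, an energy here is an electronic energy at B3LYP-D3(BJ)/def2-SVP in the gas phase and a barrier is counted from the reactant at its lowest located minimum. On this convention, the calculation gives an 18.2 kcal/mol barrier above the reactant at its lowest located minimum, in electronic energy at B3LYP-D3(BJ)/def2-SVP in the gas phase. The first single point gives a 19.4 kcal/mol barrier above the reactant at its lowest located minimum, in electronic energy at B3LYP/6-31G(d)//B3LYP-D3(BJ)/def2-SVP in the gas phase. The second comes out with a 22.9 kcal/mol barrier above the reactant at its lowest located minimum, in electronic energy at PBE0-D3(BJ)/def2-TZVP//B3LYP-D3(BJ)/def2-SVP in the gas phase. The remaining two levels differ from each other in basis set. The third single point yields a 25.5 kcal/mol barrier above the reactant at its lowest located minimum, in electronic energy at ωB97X-D/6-311+G(d,p)//B3LYP-D3(BJ)/def2-SVP in the gas phase. The fourth yields a 26.8 kcal/mol barrier above the reactant at its lowest located minimum, in electronic energy at ωB97X-D/def2-TZVP//B3LYP-D3(BJ)/def2-SVP in the gas phase.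

Now the reaction energies, from the thiocyanate reactant to the isothiocyanate product. The level of the geometry gives a -12.9 kcal/mol reaction energy between the reactant and the product, each at its lowest located minimum, in electronic energy at B3LYP-D3(BJ)/def2-SVP in the gas phase. The first single point gives a -11.5 kcal/mol reaction energy between the reactant and the product, each at its lowest located minimum, in electronic energy at B3LYP/6-31G(d)//B3LYP-D3(BJ)/def2-SVP in the gas phase. The second comes out with a -8.5 kcal/mol reaction energy between the reactant and the product, each at its lowest located minimum, in electronic energy at PBE0-D3(BJ)/def2-TZVP//B3LYP-D3(BJ)/def2-SVP in the gas phase. The third yields a -8.4 kcal/mol reaction energy between the reactant and the product, each at its lowest located minimum, in electronic energy at ωB97X-D/6-311+G(d,p)//B3LYP-D3(BJ)/def2-SVP in the gas phase. The fourth yields a -7.6 kcal/mol reaction energy between the reactant and the product, each at its lowest located minimum, in electronic energy at ωB97X-D/def2-TZVP//B3LYP-D3(BJ)/def2-SVP in the gas phase.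

The shifts come last, in the same order of levels. For the first single point, set against B3LYP-D3(BJ)/def2-SVP, B3LYP/6-31G(d)//B3LYP-D3(BJ)/def2-SVP raises the barrier, counted from the reactant at its lowest located minimum, by 1.2 kcal/mol; both barriers are in electronic energy in the gas phase. For the second, set against B3LYP-D3(BJ)/def2-SVP, PBE0-D3(BJ)/def2-TZVP//B3LYP-D3(BJ)/def2-SVP raises the barrier, counted from the reactant at its lowest located minimum, by 4.7 kcal/mol; both barriers are in electronic energy in the gas phase. For the third, set against B3LYP-D3(BJ)/def2-SVP, ωB97X-D/6-311+G(d,p)//B3LYP-D3(BJ)/def2-SVP raises the barrier, counted from the reactant at its lowest located minimum, by 7.3 kcal/mol; both barriers are in electronic energy in the gas phase. For the fourth, set against B3LYP-D3(BJ)/def2-SVP, ωB97X-D/def2-TZVP//B3LYP-D3(BJ)/def2-SVP raises the barrier, counted from the reactant at its lowest located minimum, by 8.6 kcal/mol; both barriers are in electronic energy in the gas phase.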